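`[BH3-:4][NH3+:9].C/[N:5]=[CH:7]/CC(F)F>>[BH2:4][NH2:9].C[NH:5][CH2:7]CC(F)F`

`[BH3-:4][NH3+:9].COC(C/[CH:7]=[N:5]/C)OC>>[BH2:4][NH2:9].COC(C[CH2:7][NH:5]C)OC`

Each of the two reactions drawn here, read from left to right, is a transfer of two hydrogens from an amine borane to an imine.

The single change between the two reactions lies on the imine: the difluoromethyl member carries a difluoromethyl group, a carbon with two fluorine atoms and one hydrogen, where the dimethoxymethyl member carries a dimethoxymethyl group, a carbon with two methoxy groups and one hydrogen. The amine borane is the same in both, with B4 bonded to N9, three hydrogens on each of these atoms, a formal negative charge on boron and a formal positive charge on nitrogen; H9 stands on N9 and H4 on B4. Each imine has a methyl group on N5 and a double bond from N5 to C7, and C7 bears one hydrogen and a methylene group. The changed group stands on that methylene carbon: it is bonded to neither reacting atom, and one carbon separates it from C7. Two bonds break, H9-N9 and B4-H4, and two form, H9-N5 and H4-C7, and C7-N5 drops to a single bond. The products are the aminoborane, with two hydrogens on B4 and two on N9, and a secondary amine, in which N5 bears the methyl group and the former H9, and C7 bears the former H4, its original hydrogen and the chain.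

A barrier means, for both members, the height above the separated molecules; electronic energy and the gas phase hold for every barrier here; each structure is the one optimised at B3LYP-D3(BJ)/def2-SVP, whatever the level of its energy; two barriers that lie 1.0 kcal/mol or less apart count as too close to call.

At M06-2X/def2-TZVP the calculation gives 10.1 kcal/mol for the difluoromethyl member and 9.0 kcal/mol for the dimethoxymethyl member; between the two lies a gap of 1.1 kcal/mol, the dimethoxymethyl member being the lower.

At ωB97M-V/def2-TZVP, the difluoromethyl member has a barrier of 12.2 kcal/mol and the dimethoxymethyl member one of 11.1 kcal/mol; the dimethoxymethyl member's is the lower by 1.1 kcal/mol.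

Between M06-2X/def2-TZVP and ωB97M-V/def2-TZVP the two barriers move by +2.1 kcal/mol (the difluoromethyl member) and +2.1 kcal/mol (the dimethoxymethyl member): taken as the dimethoxymethyl member's barrier less the difluoromethyl member's, the gap is -1.1 kcal/mol before the change and after, no move to the tenth.

With 148 pairs of 122 reactions of this class counted, the sizes of the moves have these medians: 1.8 kcal/mol for a barrier, 0.3 kcal/mol for a gap; for eight of ten gaps the move is 0.6 kcal/mol or less; 90 of the pairs have a gap that is called at M06-2X/def2-TZVP: at ωB97M-V/def2-TZVP the order is kept in 80 of these, turned round in none and too close to call in 10; the count holds this pair too.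

If a further pair of this class is in question, carry the gap over from M06-2X/def2-TZVP to ωB97M-V/def2-TZVP unchanged and allow 0.6 kcal/mol, which covers eight cases of ten; against a gap's 0.3 kcal/mol, a barrier's own median move is 1.8 kcal/mol: twice as much or more; these numbers leave aside how near either level comes to the truth.

The gap of this pair moves by 0.0 kcal/mol, which lies within the 0.6 kcal/mol of eight in ten; and the order stands: the lower barrier is the dimethoxymethyl member's at M06-2X/def2-TZVP and at ωB97M-V/def2-TZVP.

How often such an estimate holds was counted on some computed cases of the class; for further cases it may hold less often.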